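Two bonds have to be broken in `CC(=O)N(C)[C@H]1C[C@H:8]2[N:2]=[N:5][C@:6]1(C)[N:7]=[N:9]2>>CC(=O)N(C)[C@H]1C[CH:8]=[N:2][N:5]=[C:6]1C.[N:9]#[N:7]`: C6-N7 and N9-C8. Nothing new has to be made between atoms that were apart; what else changes is the order of bonds already present. In the bicyclic reactant `CC(=O)N(C)[C@H]1C[C@H:8]2[N:2]=[N:5][C@:6]1(C)[N:7]=[N:9]2`, three bridges of two atoms each join C6 and C8: N5 with N2, N7 with N9, and a pair of carbons, one a methylene and the other bearing the amide nitrogen. C6 carries the methyl group. As drawn, C6-N5 rises to a double bond, C8-N2 rises to a double bond, and N2-N5 drops to a single bond. N7-N9 rises to a triple bond and leaves as `N#N`. What remains is the six-membered ring of `CC(=O)N(C)[C@H]1CC=NN=C1C`.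

As drawn, from left to right, this step is a retro-Diels-Alder loss of dinitrogen from the bicyclic adduct of an azine and an alkene.

The saddle point and the minima on both sides were optimised at B3LYP-D3(BJ)/def2-SVP, and each other level in this discussion is a single point on those structures. How high is the barrier at the level of the geometry? What do the single points give for this one saddle point? And how far does each of them stand from the geometry's own level?

What follows is electronic energy at B3LYP-D3(BJ)/def2-SVP in the gas phase wherever nothing else is named, with each barrier counted from the reactant at its lowest located minimum.

The calculation at the geometry's own level places the saddle point at a barrier above the reactant at its lowest located minimum, in electronic energy at B3LYP-D3(BJ)/def2-SVP in the gas phase that comes to 9.7 kcal/mol. The first single point returns a barrier above the reactant at its lowest located minimum, in electronic energy at B3LYP/6-31G(d)//B3LYP-D3(BJ)/def2-SVP in the gas phase that comes to 8.8 kcal/mol. The second, on the basis set of the first, returns a barrier above the reactant at its lowest located minimum, in electronic energy at M06-2X/6-31G(d)//B3LYP-D3(BJ)/def2-SVP in the gas phase that comes to 12.6 kcal/mol. The third, on the basis set of the geometry's own level, comes out with a barrier above the reactant at its lowest located minimum, in electronic energy at ωB97X-D/def2-SVP//B3LYP-D3(BJ)/def2-SVP in the gas phase that comes to 13.8 kcal/mol. The fourth single point closes the series with a barrier above the reactant at its lowest located minimum, in electronic energy at ωB97M-V/def2-TZVP//B3LYP-D3(BJ)/def2-SVP in the gas phase that comes to 12.5 kcal/mol.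

Now the energy of the step as a whole, taken in the same order of levels. The geometry's own level assigns the loss of dinitrogen a reaction energy between the separate, relaxed molecules of the two sides, in electronic energy at B3LYP-D3(BJ)/def2-SVP in the gas phase that comes to -32.1 kcal/mol. The first single point has a reaction energy between the separate, relaxed molecules of the two sides, in electronic energy at B3LYP/6-31G(d)//B3LYP-D3(BJ)/def2-SVP in the gas phase that comes to -36.3 kcal/mol. The second has a reaction energy between the separate, relaxed molecules of the two sides, in electronic energy at M06-2X/6-31G(d)//B3LYP-D3(BJ)/def2-SVP in the gas phase that comes to -31.4 kcal/mol. For the third, the step has a reaction energy between the separate, relaxed molecules of the two sides, in electronic energy at ωB97X-D/def2-SVP//B3LYP-D3(BJ)/def2-SVP in the gas phase that comes to -31.1 kcal/mol. For the fourth, it has a reaction energy between the separate, relaxed molecules of the two sides, in electronic energy at ωB97M-V/def2-TZVP//B3LYP-D3(BJ)/def2-SVP in the gas phase that comes to -35.5 kcal/mol.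

That leaves the distance of each single point from the geometry's own level, for the barrier alone. For the first, set against B3LYP-D3(BJ)/def2-SVP, B3LYP/6-31G(d)//B3LYP-D3(BJ)/def2-SVP moves the barrier, counted from the reactant at its lowest located minimum, by 0.9 kcal/mol, which counts as about the same, both in electronic energy in the gas phase. For the second, set against B3LYP-D3(BJ)/def2-SVP, M06-2X/6-31G(d)//B3LYP-D3(BJ)/def2-SVP raises the barrier, counted from the reactant at its lowest located minimum, by 2.9 kcal/mol, both in electronic energy in the gas phase. For the third, set against B3LYP-D3(BJ)/def2-SVP, ωB97X-D/def2-SVP//B3LYP-D3(BJ)/def2-SVP raises the barrier, counted from the reactant at its lowest located minimum, by 4.1 kcal/mol, both in electronic energy in the gas phase. For the fourth, set against B3LYP-D3(BJ)/def2-SVP, ωB97M-V/def2-TZVP//B3LYP-D3(BJ)/def2-SVP raises the barrier, counted from the reactant at its lowest located minimum, by 2.8 kcal/mol, both in electronic energy in the gas phase.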